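Here is the step on the board: `c1nccc(Sc2c(C)[c:1]c(c(c2)C)N(C(c2c3ccccn3nc2O)=O)C[CH:3]=[CH2:8])c1>>c1cc(ccn1)Sc1cc(C)c2N(C(=O)c3c4n(nc3O)cccc4)C[CH:3][CH2:8][c:1]2c1C`. C1 is the aryl carbon with the unpaired electron, and it has two neighbours in the ring: one carbon carries a methyl group, the other carries the amide nitrogen. That nitrogen bears the allyl group, in which C3 is the inner alkene carbon and C8 the terminal methylene. The same nitrogen also bears the carbonyl group that links it to the fused heterocycle. Further round the aryl ring we find a second methyl group and the pyridylthio group.

In kind, the step is a closure of a six-membered ring by an aryl radical on an allyl group.

Let us list the bond changes. C8-C1 forms, and C8-C3 becomes a single bond. No bond breaks in the drawing, and in the product the unpaired electron is on C3. So we have two bonds to watch. What is the alkene bond like to begin with? We write up C8-C3 at 1.32 Å at the start of the path. How long is the forming bond at the saddle point, and what has happened to the alkene bond in that same picture? The calculation puts C8-C1 at 2.33 Å at the saddle, beside a C8-C3 length of 1.35 Å in the transition structure. For comparison, we add C8-C1 at 1.51 Å at the product end and C8-C3 at 1.49 Å at the product end of the path.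

Now we can ask how high the barrier is and where the step finishes. The source of the coordinates and energies is a neural network potential, OrbMol v2. For the energies, counting starts at the minimum on the reactant side, in gas-phase electronic energy. The ring closure comes out with a barrier of 4.0 kcal/mol. For the whole step we write a reaction energy of -38.0 kcal/mol, from the first minimum to the last. The path was followed from a single initial conformer. The potential imitates ωB97M-V/def2-TZVPD.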